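Start with what is drawn in front of you. The nitrile oxide `[O-:9][N+:4]#[C:8]c1ccccc1Cl` has a chain of three reacting atoms, C8, N4 and O9. C8 carries an ortho-chlorophenyl ring, N4 in the middle has the formal positive charge, and O9 at the end has the formal negative charge and carries no group. Its partner `[CH2:7]=[C:5](C)F` has a double bond between C5 and C7. C5 bears a methyl group and a fluorine atom, and C7 is a methylene end.

What can these two molecules do? C8 and O9 must each find one alkene carbon, and there are two ways to pair them. On the substituted carbon at oxygen path, C8-C7 forms and O9-C5 forms: `Clc1ccccc1[C:8]#[N+:4][O-:9].C[C:5](F)=[CH2:7]>>C[C@:5]1(F)[O:9][N:4]=[C:8](c2ccccc2Cl)[CH2:7]1`. On the substituted carbon at carbon path the pairing is crossed, and C8-C5 forms and O9-C7 forms: `Clc1ccccc1[C:8]#[N+:4][O-:9].C[C:5](F)=[CH2:7]>>C[C@@:5]1(F)[C:8](c2ccccc2Cl)=[N:4][O:9][CH2:7]1`. In both cases the double bond between C5 and C7 drops to a single bond, the triple bond between C8 and N4 drops to a double bond, and the product is a five-membered ring. In `C[C@@:5]1(F)[CH2:7][C:8](c2ccccc2Cl)=[N:4][O:9]1` O9 is bonded to C5, which keeps its methyl group and its fluorine atom. In `C[C@:5]1(F)[CH2:7][O:9][N:4]=[C:8]1c1ccccc1Cl` O9 is bonded to C7, and C5 is bonded to C8.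

What would you guess from these structures alone? The forecaster reasoned that the aryl group on C8 would repel the methyl group and the fluorine atom on C5. It thought that those two groups would push electron density onto C7. The forecaster judged that C5 would be the carbon best able to bear partial positive charge. It expected that C7 would attack C8 and that O9 would close onto C5. The forecaster expected that the substituted carbon at oxygen path would have the lower barrier, and it guessed a size for the gap.

Now to the calculation: the level is ωB97M-V/def2-TZVP//B3LYP-D3(BJ)/def2-SVP in the gas phase and the energies are given in electronic energy, unless something else is named; a barrier is counted from the separated molecules. The blind forecast that the substituted carbon at oxygen path would have the lower barrier holds: the barrier in electronic energy above the separated molecules at ωB97M-V/def2-TZVP//B3LYP-D3(BJ)/def2-SVP in the gas phase on the substituted carbon at oxygen path, 15.6 kcal/mol, is lower than that on the substituted carbon at carbon path, 18.2 kcal/mol. On the size of the gap, the blind forecast of 4.0 kcal/mol for the gap by which the substituted carbon at oxygen path would lie below the other, both barriers taken in electronic energy above the separated molecules at ωB97M-V/def2-TZVP//B3LYP-D3(BJ)/def2-SVP in the gas phase, came out 1.4 kcal/mol too large, which counts as a hit.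

Where does that leave the two paths? The substituted carbon at oxygen path is favoured over the substituted carbon at carbon path, of the paths computed, and the barrier in electronic energy above the separated molecules at ωB97M-V/def2-TZVP//B3LYP-D3(BJ)/def2-SVP in the gas phase of the substituted carbon at oxygen path lies 2.6 kcal/mol below that of the substituted carbon at carbon path.

Now go to the transition states themselves, where the reacting atoms form a ring of five atoms on each path. What sets them apart? The bond orders are of Wiberg's kind, in the IAO basis and the charges are IAO charges, at B3LYP-D3(BJ)/def2-SVP. How far along the path do they stand? The transition state is early in both paths. And how far have the forming bonds come? The mean share of their change in bond order that the two forming bonds have made at the transition state of the substituted carbon at oxygen path, 25%, is smaller than that at the transition state of the substituted carbon at carbon path, 31%. Do the two forming bonds keep pace with each other? The synchronicity at the transition state of the substituted carbon at oxygen path, 0.77, is smaller than that at the transition state of the substituted carbon at carbon path, 0.94.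

Next, take the charges, one path at a time. The substituted carbon at oxygen path has a charge of 0.34 e on C5 at the transition state of the substituted carbon at oxygen path and a charge of -0.37 e on C7, with a charge of -0.32 e on O9. The substituted carbon at carbon path has a charge of 0.27 e on C5 at the transition state of the substituted carbon at carbon path and a charge of -0.29 e on C7, with a charge of -0.30 e on O9. And the atom that carries the aryl ring? The charge on C8 at the transition state of the substituted carbon at carbon path, 0.01 e, and that at the transition state of the substituted carbon at oxygen path, 0.03 e, are about the same.

What about the two products? The reaction energy in electronic energy between the separate, relaxed molecules of the two sides at ωB97M-V/def2-TZVP//B3LYP-D3(BJ)/def2-SVP in the gas phase on the substituted carbon at carbon path, -44.4 kcal/mol, is higher than that on the substituted carbon at oxygen path, -56.3 kcal/mol.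

How far does the gap hang on the level? The barrier in electronic energy above the separated molecules at B3LYP-D3(BJ)/def2-SVP in the gas phase on the substituted carbon at carbon path, 13.7 kcal/mol, is higher than that on the substituted carbon at oxygen path, 10.6 kcal/mol.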